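Question: for the reaction `O[CH:1]=[O:9].C=[C:4](C)[CH:7](C)[OH:3]>>C[CH:7]=[O:3].C=[C:4](C)[CH:1](O)[OH:9]`, what would one forecast from the structures alone for the barrier, for the two carbon-carbon distances at the saddle point and for the position of the transition state, and what does the calculation give for each?

The forecaster could see the drawn structures, the list of bonds that change, and the method and medium. It could see no length, no bond order and no energy. The drawn structures show this. The reactants are formic acid, `[O:9]=[CH:1]O`, and the alcohol `C=[C:4](C)[CH:7](C)[OH:3]`. In the alcohol, C4 bears a methylene group and a methyl group and is bonded to C7, which bears a methyl group and the hydroxyl group of O3 and H3. In the products, `C[CH:7]=[O:3]` and `C=[C:4](C)[CH:1](O)[OH:9]`, C4 is bonded to C1, and the former H3 sits on O9. C1-C4 forms and O9-H3 forms. C4-C7 breaks and H3-O3 breaks. The reacting atoms C1, O9, H3, O3, C7 and C4 make a ring of six atoms at the transition state.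

The forecaster reasoned that C4 would have to exchange one single bond for another while keeping its methylene and methyl groups. It expected only slight help from the neighbouring double bond. The forecaster argued that a strong carbon-carbon single bond would be costly to break in the absence of ionic assistance. The forecaster judged the carbonyl carbon of the acid to be a poor electrophile, because its hydroxyl group was thought to donate into it. The forecaster thought that the relay of H3 and the attraction between the two partners would give some of the cost back. From these reasons it expected a high barrier.

On the geometry, the forecaster pictured C4 between two carbonyl-like carbons, so that both carbon-carbon distances should be long. It expected the breaking bond to be the longer of the two and the forming bond to be somewhat shorter. The forecaster assumed that the reaction would cost energy, and it inferred that the transition state would lean to the product side. The forecaster concluded that the forming bond would be more advanced than the breaking bond was retained, and it guessed a late transition state.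

The RGD1 data set reports no path followed from this saddle point at a DFT level; it assigned the saddle point to this reaction with a trained classifier. The saddle point and the energies are the set's: electronic energies at B3LYP-D3/TZVP in the gas phase, each side as the set optimised it, each molecule on its own. Ours, at B3LYP-D3(BJ)/def2-SVP on the set's geometries, are the bond orders (Wiberg, IAO basis) and the IAO charges.

The optimised saddle point has a C1-C4 distance of 1.79 Å at the transition state. For this forming bond, the forecast of 1.95 Å for C1-C4 is 0.16 Å longer than the calculated value. Next to it in the ring stands the bond to C7, with a C4-C7 distance of 1.92 Å. The forecast of 2.15 Å for C4-C7 is 0.23 Å longer than the calculated value. The hydrogen in the ring is found with an O9-H3 distance of 1.33 Å and an H3-O3 distance of 1.10 Å.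

The bond orders tell how far each bond has changed: C1-C4 stands at 65% of its change in bond order, and C4-C7 stands at 46% of its change in bond order. For the two bonds to hydrogen, O9-H3 stands at 37% of its change in bond order, and H3-O3 stands at 37% of its change in bond order. Over the whole set, on average the four forming and breaking bonds stand at 47% of their change in bond order. As to where the saddle point lies between the two sides, the blind forecast that the transition state would be late does not hold: the transition state is central.

The energies come next. The two sides differ by a reaction energy of 9.0 kcal/mol. For the back reaction the calculation has a reverse barrier above the separate products that comes to 38.4 kcal/mol. In the forward direction the data set finds a 47.4 kcal/mol barrier above the separate reactants. On this height, the blind forecast of 65.0 kcal/mol for the barrier lies 17.6 kcal/mol over the calculated value.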